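`FC(F)(F)[C:2]1=[CH:8][C@@H:3](C2CC2)[O:7]1>>FC(F)(F)[C:2](/[CH:8]=[CH:3]/C1CC1)=[O:7]`

`COC(=O)c1ccc([C@H:3]2[CH:8]=[C:2](C(F)(F)F)[O:7]2)cc1>>COC(=O)c1ccc(/[CH:3]=[CH:8]/[C:2](C(F)(F)F)=[O:7])cc1`

The two reactions shown share their class: either one, taken from left to right as drawn, is a four-electron ring opening of a 2H-oxete.

Both reactions share one core. In the cyclopropyl member and in the 4-(methoxycarbonyl)phenyl member alike, the left-hand side is a four-membered ring of one oxygen atom and three carbon atoms, and that ring carries a trifluoromethyl group. Within the ring, O7 is bonded to C2 and to C3, C2 is double-bonded to C8, and C8 is bonded to C3; the trifluoromethyl group stands on C2. The right-hand side of each reaction is an open chain: a ketone with C2 as its carbonyl carbon, joined through C8 to C3. In both members the O7-C3 bond breaks, and the ring is gone with it. O7-C2 rises to a double bond, the carbonyl group of the right-hand side. C8-C3 rises to a double bond, with C2 and the group on C3 drawn trans across it. C2-C8 drops to a single bond. One group is changed: C3 carries a cyclopropyl ring in the cyclopropyl member, and a benzene ring with a methoxycarbonyl group at its para position in the 4-(methoxycarbonyl)phenyl member. On both sides of each reaction, this group sits directly on C3, an atom whose bonds change. The ester function of the 4-(methoxycarbonyl)phenyl member stands further off, across the benzene ring from C3.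

The same structures, those optimised at B3LYP-D3(BJ)/def2-SVP, are used at both levels; two reaction energies within 1.0 kcal/mol of each other are too close to call; otherwise the more negative one is named as the lower; the reaction energies compared are electronic ones, for the gas phase; right-hand side less left-hand side, taken between the reactant and the product, each at its lowest located minimum: that is either member's reaction energy. At B3LYP-D3(BJ)/def2-SVP the reaction energy of the cyclopropyl member is -30.8 kcal/mol and that of the 4-(methoxycarbonyl)phenyl member -32.9 kcal/mol; the 4-(methoxycarbonyl)phenyl member's reaction energy is the lower of the two, by 2.1 kcal/mol. For the reaction energy at B3LYP-D3(BJ)/def2-TZVP the calculation returns -31.8 kcal/mol for the cyclopropyl member and -33.6 kcal/mol for the 4-(methoxycarbonyl)phenyl member, so that the 4-(methoxycarbonyl)phenyl member lies 1.8 kcal/mol lower. Run the 4-(methoxycarbonyl)phenyl member's reaction forwards and the cyclopropyl member's backwards, on paper: the energy of that exchange is the 4-(methoxycarbonyl)phenyl member's reaction energy less the cyclopropyl member's. On going from B3LYP-D3(BJ)/def2-SVP to B3LYP-D3(BJ)/def2-TZVP the reaction energy of the cyclopropyl member shifts by -1.0 kcal/mol, the one of the 4-(methoxycarbonyl)phenyl member by -0.7 kcal/mol: the difference goes from -2.1 kcal/mol to -1.8 kcal/mol, a change of 0.3 kcal/mol. The count for this class covers 368 pairs built from 264 reactions: this change of level shifts a reaction energy by 0.9 kcal/mol and the difference within a pair by 0.6 kcal/mol, median sizes; in eight pairs out of ten the difference changes by at most 1.2 kcal/mol; a lower member is named at B3LYP-D3(BJ)/def2-SVP in 303 pairs; at B3LYP-D3(BJ)/def2-TZVP that member stays lower in 286, gives way in none, and the call is too close in 17; this pair is part of that count. If a further pair from the class is to be judged, take the difference at B3LYP-D3(BJ)/def2-TZVP to be its value at B3LYP-D3(BJ)/def2-SVP: within 1.2 kcal/mol of that value eight times out of ten; of the 303 ranked pairs the ranking survives in 286; for a single reaction energy the median shift is 0.9 kcal/mol, above the difference's 0.6 kcal/mol yet under two times that; the counts compare one setting with the other and give no verdict on either level. In this pair the difference changes by 0.3 kcal/mol, within the rule's 1.2 kcal/mol; the 4-(methoxycarbonyl)phenyl member stays the lower member, at B3LYP-D3(BJ)/def2-SVP and at B3LYP-D3(BJ)/def2-TZVP.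

How often such an estimate holds was counted on some computed cases of the class; for further cases it may hold less often.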